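Look at the drawing before anything else: `CC(=O)[N-:1]/[N+:6](C)=[N:4]/C(F)(F)F.Cl[C:5]#[CH:8]>>CC(=O)[N:1]1[N:6](C)[N:4](C(F)(F)F)[CH:8]=[C:5]1Cl`. N1 carries the acetyl group and a formal negative charge, N6 in the middle carries a methyl group and a formal positive charge, and N4 carries the trifluoromethyl group. On the other molecule, C5 carries the chlorine and C8 a hydrogen. Partner A is `CC(=O)[N-:1]/[N+:6](C)=[N:4]/C(F)(F)F`, which bears N1, N4 and N6, and partner B is `[CH:8]#[C:5]Cl`, which bears C5 and C8. The step drawn here, read from left to right, is a 1,3-dipolar cycloaddition of an azimine to an alkyne.

What has to change? Two bonds form, N4-C8 and N1-C5. N4-N6 drops to a single bond, and C8-C5 goes from a triple to a double bond. The product is a ring of five atoms.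

What might you read into those groups? The forecaster reasoned that the acetyl group would drain charge from N1 and blunt that end. It reasoned that the trifluoromethyl group would make N4 electrophilic. C8 was thought to be the more electron-rich and more exposed carbon. The forecaster expected N4-C8 to be further along than N1-C5 at the transition state, and it reasoned that the acetyl group and the chlorine would hold N1-C5 back. N1-C5 should be the longer contact at the transition state. For the barrier, the forecaster argued that an alkyne would be a poor partner and that the acetyl group would make the dipole costly to disturb. It reasoned that the push-pull polarization between the two partners would take some of that cost back.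

So what does the saddle point look like? The optimised structure has 2.11 Å for N4-C8 and 2.30 Å for N1-C5 at the transition state. The forecast of 2.15 Å for N4-C8 is 0.04 Å longer than the calculated value and counts as a hit. At the other end of the dipole, the forecast of 2.32 Å for N1-C5 is 0.02 Å longer than the calculated value and counts as a hit.

How far has each new bond come? We need a measure for that: bond orders are Wiberg bond orders in the IAO basis and charges are IAO charges, at B3LYP-D3(BJ)/def2-SVP. N4-C8 stands at 33% of its change in bond order at the transition state, while N1-C5 stands at 24% of its change in bond order. The blind forecast that N4-C8 would be further along than N1-C5 at the transition state has the numbers leaning in its favour: they put N4-C8 ahead, though not by enough on every measure for a firm call. The bonds the two partners bring along show an N4-N6 bond order of 1.29 at the transition state, a C8-C5 bond order of 2.45 and an N1-N6 bond order of 1.33. Where does this point lie on the way? The saddle point is early, and the path runs in one stage.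

Now the energies: the level is ωB97M-V/def2-TZVP//B3LYP-D3(BJ)/def2-SVP in the gas phase and the energies are given in electronic energy, unless something else is named; a barrier is counted from the complex of the two partners. How high is the step? The calculation puts it at a barrier of 21.1 kcal/mol in electronic energy above the complex of the two partners at ωB97M-V/def2-TZVP//B3LYP-D3(BJ)/def2-SVP in the gas phase. The blind forecast of 19.0 kcal/mol for the barrier in electronic energy above the complex of the two partners at ωB97M-V/def2-TZVP//B3LYP-D3(BJ)/def2-SVP in the gas phase lies 2.1 kcal/mol under the calculated value.

What does it cost to bend each partner into shape? The electronic distortion energy of partner A at B3LYP-D3(BJ)/def2-SVP in the gas phase, 11.6 kcal/mol, and that of partner B, 12.3 kcal/mol, are about the same. The 11.6 kcal/mol of electronic energy to distort partner A, the 12.3 kcal/mol of electronic energy to distort partner B and the electronic interaction energy of -14.0 kcal/mol between them add up to the barrier of 9.9 kcal/mol in electronic energy above the separated molecules at B3LYP-D3(BJ)/def2-SVP in the gas phase.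

And where does the step end? It ends with a reaction energy of -59.3 kcal/mol in electronic energy between the minima at the two ends of the path at ωB97M-V/def2-TZVP//B3LYP-D3(BJ)/def2-SVP in the gas phase.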